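I start at the tail of this drawing: `CCCCCC/C=C/C[C:4](CCl)=[O:6].[IrH+:5]<-1<-2<-3<-45(<-[NH2:1]CC[N:3]5S(C)(=O)=O)<-[cH]5[cH]4[cH-]3[cH]2[cH]51>>CCCCCC/C=C/C[C@H:4](CCl)[OH:6].[Ir+:5]<-1<-2<-3<-45(<-[cH]6[cH]1[cH]4[cH-]2[cH]63)[N:3](S(=O)(=O)C)CC[NH:1]5`. The neural network potential OrbMol v2 gave both geometries and energies. A hexyl chain leads to an alkene, then to a methylene carbon, then to C4. C4 holds O6 and a chloromethyl group. I cross from O6 to the other molecule and arrive at Ir5. H5 sits on Ir5, and H1 sits on N1. N1 and N3 are both bonded to Ir5, and a carbon bridge joins them. This is one step of the cycle, from a complex taken as formed. The ligands of Ir5 at the start include cyclopentadienyl and a mesylated ethylenediamine. The charges drawn on the metal and on its ring cancel, and the complex is neutral. At the start and at the end the two drawn molecules make up one complex. What happens here is the reduction of a carbonyl group by an iridium hydride and the amine bound beside it. As drawn, C4-H5 and O6-H1 form, and Ir5-H5 and N1-H1 break.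

The forecaster had the structures, the type of step, the method and a remark on the start, but no number. The forecaster took the hydride on iridium as strongly hydridic, fed by the ring, and the sulfonyl group on N3 as only a mild brake on it. It judged C4 activated by the chloromethyl group, a better acceptor than an ordinary ketone, and it gave the remote alkene and alkyl chain almost no role. It pictured O6 already held by a hydrogen bond to H1 at the start, with H5 moving ahead and H1 following in one concerted passage. With such a good acceptor, it placed the saddle point early and low, with the new bond to H5 still long and Ir5-H5 only a little stretched. For the energy change, it set the gain from reducing a ketone against the somewhat greater cost of stripping the hydrogens from the complex. The chlorine and the donation from the amido nitrogen tipped that balance, it reasoned, to a little downhill of thermoneutral.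

Now I open the calculation. I take the travelling hydride first. Ir5-H5 runs from 1.59 Å in the reactant form to 1.95 Å in the transition state. The guess of 1.70 Å for Ir5-H5 in the transition state ended up 0.25 Å too short. C4-H5 goes from 1.22 Å at the saddle to 1.10 Å in the product form. For C4-H5 at the transition state the forecast stood at 1.60 Å, 0.38 Å too long. Now the other traveller. N1-H1 is 1.02 Å in the reactant form and 1.22 Å at the saddle point. In the product form O6-H1 reads 0.97 Å. The saddle-point length of O6-H1 is left out, as the method fixes it less well. At the saddle point the hydride lies nearer to carbon than to the metal but still bridges both, and the proton is on the move. The angle Ir5-H5-C4 is 149° at the saddle. Then I look at the frame around them. At the transition state O6-C4 stands at 1.32 Å; it is 1.20 Å in the reactant form and 1.41 Å in the product form. Ir5-N1 is 2.15 Å in the reactant form, 2.08 Å at the saddle and 1.93 Å in the product form. Ir5-N3 goes from 2.12 Å through 2.10 Å in the transition state to 2.04 Å.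

OrbMol v2 imitates ωB97M-V/def2-TZVPD; a small network taught at that level on like steps corrected the electronic energies. Now I read the climb. Values are gas-phase electronic energy, counted from the first minimum. The step has a barrier of 23.8 kcal/mol. One conformer and arrangement of the partners was followed, and a lower one is not ruled out. For the barrier the forecast was 7.0 kcal/mol, 16.8 kcal/mol too low. Counted from the start, the final form is 6.7 kcal/mol higher. For the end minus the start the forecast came to -2.0 kcal/mol, 8.7 kcal/mol too low. That leaves 17.1 kcal/mol for the reverse step. Zero-point energy is missing from the electronic energies, while a hydrogen moves in this step.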